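The question is which bonds change in this rearrangement, what barrier two kinds of calculation give it, and where the step stands in its class. In `C[C:1](=[CH2:2])[C:7](C)(O)[C:9](N)=O>>C/[C:1]([CH2:2][C:9](N)=O)=[C:7](/C)O`, the reactant's C7 carries a methyl group, a hydroxyl group and the amide carbon C9, and it is joined to C1, which carries a methyl group and is double-bonded to the methylene carbon C2. Its class: steps of two public data sets, computed anew, in which bonds between the same elements form, break and change their order in the same pattern. The reactant is a tertiary alcohol whose carbinol carbon, C7, stands between two unsaturated carbons: C1 of the alkene and C9 of the amide. C9 bears its carbonyl oxygen and an amide nitrogen with two hydrogens, and its third neighbour is C7. C2 is the open end of the alkene: it carries two hydrogens and has C1 as its one carbon neighbour. Along the chain C2, C1, C7, C9, the two end atoms are linked through C1 and C7, and they share no bond in the reactant. One molecule enters the step and one leaves it, with no atom gained or lost. The amide group migrates from C7 to C2: C9-C7 breaks, and C2-C9 forms as the new carbon-carbon bond. C7-C1 rises to a double bond, and C2-C1 drops to a single bond. At the saddle point, the reacting atoms C1, C2, C7 and C9 form a ring of four atoms. The product is an enol: C7 bears the hydroxyl group and its methyl group on the new double bond to C1, and C2 is a methylene link between C1 and the amide carbon C9. Electronic energies in the gas phase, barriers from the minimum at the reactant end of the path; both levels on geometries from B3LYP-D3(BJ)/def2-SVP. -0.1 kcal/mol: by so much this step's barrier moves from B3LYP/def2-SVP, 79.4 kcal/mol, to B3LYP-D3(BJ)/def2-SVP, 79.3 kcal/mol. The class's own record, 808 steps computed alike: a median move of -0.4 kcal/mol, eight of ten from -1.4 kcal/mol to +0.4 kcal/mol: this step lies inside that span. The class's median move, -0.4 kcal/mol, is small: what counts on a next step of this class computed alike is the allowance: the barrier at B3LYP/def2-SVP with the median added came within 1.0 kcal/mol of the barrier at B3LYP-D3(BJ)/def2-SVP in eight of ten or more of these steps. On this step itself 79.4 kcal/mol with the median added gives 79.0 kcal/mol, 0.3 kcal/mol from the 79.3 kcal/mol at B3LYP-D3(BJ)/def2-SVP: within that allowance; without the median added the miss is 0.1 kcal/mol; this step is one of the 808 steps counted.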